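`c1ccc([CH:9]=[N+:2]=[N-:5])cc1.c1cc([C:6]#[CH:7])ccn1`

The forecaster thought of the two ends of the diazo unit at once: carbon C9 and terminal nitrogen N5. Here is the drawing it had: `c1ccc([CH:9]=[N+:2]=[N-:5])cc1.c1cc([C:6]#[CH:7])ccn1>>c1ccc([C@@H:9]2[N:2]=[N:5][C:6](c3ccncc3)=[CH:7]2)cc1`. The step drawn here, read from left to right, is a 1,3-dipolar cycloaddition of a diazo compound to an alkyne. Partner A is `[N-:5]=[N+:2]=[CH:9]c1ccccc1`, which bears N2, N5 and C9, and partner B is `[CH:7]#[C:6]c1ccncc1`, which bears C6 and C7.

C9 carries the phenyl ring, C6 carries the pyridyl ring, and C7 carries a hydrogen. The bonds that must form are C9-C7 and N5-C6, closing a five-membered ring of C9, N2, N5, C6 and C7. Partner A brings the carbon and the two nitrogens of the diazo unit, partner B brings the two alkyne carbons, and nothing leaves. In the ring as drawn, C6 and C7 are joined by a double bond, and N2 and N5 by another.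

The forecaster reasoned that the phenyl group on C9 would make the carbon end the more nucleophilic end of partner A. It reasoned that the pyridyl ring on C6 should pull electron density out of partner B and make C7 the more electrophilic carbon. The forecaster concluded that the strongest frontier interaction should run between C9 and C7. The forecaster expected C9-C7 to run ahead at the transition state and N5-C6 to trail it. The forecaster argued that trading two pi bonds for two sigma bonds should release plenty of energy. It concluded that the transition state should come early on the path. Both forming bonds would still be long there, and the nitrogen-carbon distance should be the longer of the two. The forecaster expected the conjugated dipole and the pyridyl-bearing alkyne to ease the barrier somewhat. It also expected a cost for bending the linear alkyne and for losing the conjugation between the diazo carbon and the phenyl ring. The forecaster guessed a barrier from those two pulls, along with a length for each forming bond.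

Now to the calculation, starting with the shape of the path. The path runs in one stage, through a saddle point with a single imaginary frequency of 449i cm-1. The ring in the product has C9-C7 measuring 1.49 Å at the product end of the path and N5-C6 measuring 1.44 Å. Back at the saddle point, the optimised structure has C9-C7 measuring 2.14 Å at the transition state. The forecast of 2.20 Å for C9-C7 came out 0.06 Å too long, which counts as a hit. The same structure has N5-C6 measuring 2.44 Å. The forecast of 2.48 Å for N5-C6 came out 0.04 Å too long, which counts as a hit.

How far have the new bonds come at that point? Here by bond order is meant the Wiberg bond order in the IAO basis, by charge the IAO charge, at B3LYP-D3(BJ)/def2-SVP. C9-C7 has covered 34% of the way to its product bond order at the transition state, and N5-C6 has covered 19% of the way to its product bond order. On average the two forming bonds stand at 26% of their change in bond order. The blind forecast that the transition state would be early holds: the transition state is early. Put as plain values, the bond order of N5-C6 at the transition state, 0.20, is smaller than that of C9-C7, 0.35. Of the bonds the partners bring with them, the saddle point has C9-N2 with a bond order of 1.24 at the transition state, C7-C6 with a bond order of 2.50 and N5-N2 with a bond order of 2.32.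

Turning to the frontier orbitals, the gap from the HOMO of partner B to the LUMO of partner A at B3LYP-D3(BJ)/def2-SVP, 5.5 eV, is larger than the gap from the HOMO of partner A to the LUMO of partner B at B3LYP-D3(BJ)/def2-SVP, 3.9 eV. Partner A has given up 0.15 e of charge at the transition state, and partner B has taken up 0.15 e of charge at the transition state.

That leaves the energies. Throughout, the level is ωB97M-V/def2-TZVP//B3LYP-D3(BJ)/def2-SVP in the gas phase, the energies are given in electronic energy with zero-point energy and a barrier is counted from the separated molecules, unless something else is named. From the two partners to the ring, the calculation reports a reaction energy that comes to -49.6 kcal/mol in electronic energy with zero-point energy between the separate, relaxed molecules of the two sides at ωB97M-V/def2-TZVP//B3LYP-D3(BJ)/def2-SVP in the gas phase. The climb to the saddle point is the last question. One set of structures, the saddle point and the minima on both sides as optimised at B3LYP-D3(BJ)/def2-SVP, gives a barrier in electronic energy with zero-point energy above the separated molecules in the gas phase of 12.1 kcal/mol at B3LYP-D3(BJ)/def2-SVP, 10.3 kcal/mol at B3LYP-D3(BJ)/6-31G(d), 14.6 kcal/mol at M06-2X/6-31G(d), 15.6 kcal/mol at ωB97X-D/6-311+G(d,p) and 15.6 kcal/mol at ωB97M-V/def2-TZVP. The blind forecast of 14.5 kcal/mol for the barrier in electronic energy with zero-point energy above the separated molecules at ωB97M-V/def2-TZVP//B3LYP-D3(BJ)/def2-SVP in the gas phase came out 1.1 kcal/mol too low, which counts as a hit.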